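Look at the groups that sit on the reacting atoms in `[CH3:8][OH:7].C1COC([CH:1]=[O:4])O1>>[CH2:8]=[O:7].C1COC([CH2:1][OH:4])O1`. As drawn, from left to right, this step is an uncatalysed transfer of two hydrogens from an alcohol to a carbonyl group. What do you find on the alcohol side? This is methanol, `[CH3:8][OH:7]`: its carbon C8 bears three hydrogens, H8 among them, and the hydroxyl oxygen O7, and H7 sits on O7. No carbon group is attached to C8. And on the carbonyl side? This is an aldehyde, `[O:4]=[CH:1]C1OCCO1`, whose carbonyl carbon C1 bears one hydrogen, the double-bonded oxygen O4 and a ring carbon. That neighbouring ring carbon carries one hydrogen and two oxygens. You can count five atoms in the ring: three carbons and two oxygens. Each of those oxygens is also bonded to a methylene carbon, and the two methylene carbons are bonded to each other. No bond of this ring is on the list of changes.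

Which bonds change, then? Two bonds break: H8-C8 and O7-H7. Two bonds form: H8-C1 and H7-O4. You can follow each hydrogen by its label: H8 passes from carbon C8 to carbon C1, and H7 passes from oxygen O7 to oxygen O4. In the same step, C8-O7 rises to a double bond and C1-O4 drops to a single bond.

What is new on the right? One product is formaldehyde, `[CH2:8]=[O:7]`, in which C8 bears two hydrogens. The other is the alcohol `[OH:4][CH2:1]C1OCCO1`, in which C1 now bears two hydrogens and the new hydroxyl group, O4 with the former H7.

On geometries from B3LYP-D3(BJ)/def2-SVP throughout: electronic energies in the gas phase, with barriers from the separated molecules. From B3LYP-D3(BJ)/def2-SVP to B3LYP-D3(BJ)/def2-TZVP this step's barrier goes from 19.2 kcal/mol to 24.6 kcal/mol: by +5.4 kcal/mol. In its class, 92 steps computed alike, the same change comes to +5.5 kcal/mol in the median and to between +4.6 kcal/mol and +6.2 kcal/mol in eight of ten: this step lies inside that span. Add the class's median to a barrier at B3LYP-D3(BJ)/def2-SVP: in eight of ten or more of these steps the sum lay within 0.9 kcal/mol of the barrier at B3LYP-D3(BJ)/def2-TZVP; on a next step of the class allow for as much. For this step the sum is 24.7 kcal/mol and the barrier at B3LYP-D3(BJ)/def2-TZVP 24.6 kcal/mol: 0.1 kcal/mol apart, within the allowance; taken as it is, the barrier at B3LYP-D3(BJ)/def2-SVP misses that at B3LYP-D3(BJ)/def2-TZVP by 5.4 kcal/mol; this step is itself among the 92 steps counted.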